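What has to happen to get across `N#C[C:8]([CH:4]=[CH2:1])=[CH2:6].C[C:7](c1ccco1)=[S:2]>>C[C@@:7]1(c2ccco2)[CH2:6][C:8](C#N)=[CH:4][CH2:1][S:2]1`, and what does the calculation say about the barrier of this step?

The bonds to be made are C6-C7 and C1-S2, two new bonds, and no bond has to break outright. The step drawn here, read from left to right, is a hetero-Diels-Alder reaction of a diene with a thiocarbonyl compound.

The diene `[CH2:1]=[CH:4][C:8](=[CH2:6])C#N` is an open chain of four carbons, C6, C8, C4 and C1, with a methylene end at C6 and another at C1, and a cyano group on C8. The thiocarbonyl partner `C[C:7](=[S:2])c1ccco1` has its carbon-sulfur double bond between C7 and S2, and C7 bears a methyl group and a furan ring, joined through the ring carbon next to the ring oxygen. C6 bonds to the carbon C7, and C1 bonds to the sulfur S2. C7-S2 drops to a single bond. C6-C8 drops to a single bond, C4-C1 drops to a single bond, and C8-C4 rises to a double bond. The product `C[C@@:7]1(c2ccco2)[CH2:6][C:8](C#N)=[CH:4][CH2:1][S:2]1` holds a new six-membered ring of one sulfur and five carbons, and C7 is now a stereocentre bearing sulfur, C6, the methyl group and the furan ring.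

Geometries from B3LYP-D3(BJ)/def2-SVP; on them electronic energies in the gas phase, barriers from the separated molecules. At B3LYP-D3(BJ)/def2-SVP this step's barrier is 7.9 kcal/mol, at B3LYP-D3(BJ)/def2-TZVP 11.0 kcal/mol: a move by +3.1 kcal/mol. In its class 148 steps are computed alike, median move +3.6 kcal/mol; eight of ten of those steps lie between +2.6 kcal/mol and +4.5 kcal/mol: this step lies inside that span. The B3LYP-D3(BJ)/def2-TZVP barrier of a next step computed alike is estimated from its B3LYP-D3(BJ)/def2-SVP barrier by adding the class's median, and 1.0 kcal/mol is the allowance: among the steps counted the allowance covered eight of ten or more. Taken as it is, this step's barrier at B3LYP-D3(BJ)/def2-SVP misses the one at B3LYP-D3(BJ)/def2-TZVP by 3.1 kcal/mol; after the median is added the sum, 11.5 kcal/mol, stands 0.5 kcal/mol away, within the allowance. This step is not among the 148 steps counted.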